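`C[N:1]([CH:3]=[O:6])[Si:7](C)(C)C>>C/[N:1]=[CH:3]/[O:6][Si:7](C)(C)C`

`CC(C)[C:3](=[O:6])[N:1](C)[Si:7](C)(C)C>>CC(C)/[C:3]([O:6][Si:7](C)(C)C)=[N:1]\C`

The pair shown is made of two reactions of a single class: each time, from left to right as drawn, a 1,3-shift of a silyl group from nitrogen to oxygen.

The single change between the two reactions is the group on C3: a hydrogen atom in the hydrogen member, an isopropyl group in the isopropyl member. The left-hand side of each reaction is an amide, in which C3 is double-bonded to O6 and single-bonded to N1, and N1 carries a methyl group and the trimethylsilyl group, attached through Si7. The right-hand side is a silyl imidate, with the trimethylsilyl group on O6. The right-hand side has the Si7-O6 bond, which is absent on the left-hand side, and the Si7-N1 bond is gone. In the same step, N1-C3 rises to a double bond and C3-O6 drops to a single bond. The varied group stands directly on C3 on both sides, and C3 is itself an atom whose bonds change. C3 is bonded to both N1 and O6, the two atoms that exchange the bond to Si7. The central carbon of the isopropyl group is bonded to C3, which places it three bonds from Si7 on each side.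

Either member's reaction energy is a difference between the reactant and the product, each at its lowest located minimum: right-hand side less left-hand side; two reaction energies within 1.0 kcal/mol of each other are too close to call; otherwise the more negative one is named as the lower; neither kind of energy has structures of its own: structures and harmonic frequencies are those of B3LYP-D3(BJ)/def2-SVP; what is compared throughout is the reaction energy at B3LYP-D3(BJ)/def2-SVP in the gas phase; the conditions behind a free energy are an ideal gas at 1 atm for each molecule, and 298.15 K.

In electronic energy the reaction energy of the hydrogen member is 4.0 kcal/mol and that of the isopropyl member 3.6 kcal/mol: too close to call, the difference being 0.4 kcal/mol.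

The hydrogen member has a reaction energy of 3.2 kcal/mol in free energy, the isopropyl member one of 1.9 kcal/mol; the difference comes to 1.3 kcal/mol, and the lower value belongs to the isopropyl member.

The isopropyl member's reaction energy less the hydrogen member's equals the energy of an exchange on paper, in which the isopropyl member's reaction runs forwards and the hydrogen member's backwards.

The step from electronic energy to free energy changes the reaction energy of the hydrogen member by -0.8 kcal/mol and that of the isopropyl member by -1.7 kcal/mol: the difference goes from -0.4 kcal/mol to -1.3 kcal/mol, a change of 0.9 kcal/mol.

From 160 reactions of this class 216 pairs were formed and counted: signs aside, the median is 0.9 kcal/mol for a reaction energy's shift and 0.5 kcal/mol for a difference's change, and 1.0 kcal/mol bounds the change in eight pairs out of ten; a lower member is named in electronic energy in 95 pairs; in free energy that member stays lower in 66, gives way in none, and the call is too close in 29; the pairs counted for the class include this pair.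

On a further pair from this class, the difference in free energy can be put equal to the one in electronic energy, a rule that is off by 1.0 kcal/mol or less eight times out of ten; the ranking is kept in 66 of 95 ranked pairs; for a single reaction energy the median shift is 0.9 kcal/mol: above a difference's 0.5 kcal/mol, yet under twice that; the accuracy of the harmonic treatment is not what these counts test.

For this pair the rule is off by 0.9 kcal/mol, a miss within the 1.0 kcal/mol that covers eight pairs in ten; in electronic energy no lower member can be named, while in free energy the isopropyl member lies lower.

How often such an estimate holds was counted on some computed cases of the class; for further cases it may hold less often.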